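Take the structures as drawn, `F[C:4]Cl.COc1ccc([SiH3:6])cc1>>COc1ccc([SiH2:6][C@@H:4](F)Cl)cc1`, and look at what sits on the reacting atoms. C4 has two substituents, one fluorine and one chlorine. Si6 carries H6, two further hydrogens and a benzene ring with a methoxy group para to silicon. What has to change? C4-Si6 forms, C4-H6 forms and Si6-H6 breaks, so two bonds form and one breaks. In the product, C4 bears silicon, hydrogen, fluorine and chlorine.

As drawn, from left to right, this step is an insertion of a singlet carbene into the Si-H bond of a hydrosilane.

How high is the barrier of this step? Which kind of energy do you quote, and from which starting point do you count? Let us settle our convention: unless something else is named, an energy here is an electronic energy at ωB97M-V/def2-TZVP on geometries from B3LYP-D3(BJ)/def2-SVP in the gas phase and a barrier is counted from the separated molecules. On that footing the calculation finds a barrier of 3.6 kcal/mol in electronic energy above the separated molecules at ωB97M-V/def2-TZVP//B3LYP-D3(BJ)/def2-SVP in the gas phase.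

Now walk through the kinds of energy. And with zero-point energy? You get a barrier of 4.8 kcal/mol in electronic energy with zero-point energy above the separated molecules at ωB97M-V/def2-TZVP//B3LYP-D3(BJ)/def2-SVP in the gas phase.

What about enthalpy? The enthalpy of activation is the difference in enthalpy between the transition state and the starting point of the count. For this step you read a barrier of 4.1 kcal/mol in enthalpy above the separated molecules at ωB97M-V/def2-TZVP//B3LYP-D3(BJ)/def2-SVP in the gas phase.

Free energy comes next, and you must choose a treatment of the low modes. The harmonic treatment leads to a barrier of 17.7 kcal/mol in free energy (harmonic, 1 atm) above the separated molecules at ωB97M-V/def2-TZVP//B3LYP-D3(BJ)/def2-SVP in the gas phase. The treatment after Grimme leads to a barrier of 18.0 kcal/mol in free energy (low modes after Grimme, 1 atm) above the separated molecules at ωB97M-V/def2-TZVP//B3LYP-D3(BJ)/def2-SVP in the gas phase. Now switch the standard state. The harmonic treatment then leads to a barrier of 15.8 kcal/mol in free energy (harmonic, 1 M) above the separated molecules at ωB97M-V/def2-TZVP//B3LYP-D3(BJ)/def2-SVP in the gas phase. The treatment after Grimme then leads to a barrier of 16.2 kcal/mol in free energy (low modes after Grimme, 1 M) above the separated molecules at ωB97M-V/def2-TZVP//B3LYP-D3(BJ)/def2-SVP in the gas phase.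

Where do you count from? With two partners you have two starting points: the separated molecules, or the complex that they form. Count from that complex and you find a barrier of 8.1 kcal/mol in electronic energy above the complex of the two partners at ωB97M-V/def2-TZVP//B3LYP-D3(BJ)/def2-SVP in the gas phase. In free energy, that same complex gives a barrier of 9.5 kcal/mol in free energy (low modes after Grimme, 1 atm) above the complex of the two partners at ωB97M-V/def2-TZVP//B3LYP-D3(BJ)/def2-SVP in the gas phase.

How far apart do the two starting points lie? Counted from the complex of the two partners the barrier in electronic energy at B3LYP-D3(BJ)/def2-SVP in the gas phase is 7.3 kcal/mol higher than counted from the separated molecules. The depth of the complex is no sharp number here: in a double-zeta basis close partners borrow each other's basis functions, and that lowers both the complex and the transition state by a few kcal/mol against the separated molecules.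

Where does the step lead? The path ends with a reaction energy that comes to -64.9 kcal/mol in electronic energy between the minima at the two ends of the path at ωB97M-V/def2-TZVP//B3LYP-D3(BJ)/def2-SVP in the gas phase. You also have a reaction energy that comes to -65.1 kcal/mol in electronic energy between the minima at the two ends of the path at B3LYP-D3(BJ)/def2-SVP in the gas phase.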